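The starting material `N/[C:1](=[N:4]/C[C:2]#[CH:7])[OH:3]` is an open chain: a carbon that carries an amino group, a hydroxyl group and a double bond to nitrogen, and that nitrogen holds a propargyl group with a terminal alkyne. The product `N[C:1]([N:4]1C[C:2]1=[CH2:7])=[O:3]` is a urea whose substituted nitrogen sits in a three-membered ring bearing an exocyclic methylene group. C7-H3 and N4-C2 form, O3-H3 breaks.

In the order reactant end of the path, transition state, product end, the bonds that change have these Wiberg orders (IAO basis, at B3LYP-D3(BJ)/def2-SVP): C7-H3 0.02, 0.64, 0.94; N4-C2 0.03, 0.41, 1.05; O3-H3 0.80, 0.20, 0.00; C1-O3 1.06, 1.42, 1.70; C1-N4 1.67, 1.31, 1.01; C2-C7 2.84, 2.20, 1.87.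

O3-H3 is the hydroxyl bond, and N4-C2 is the link between the imine nitrogen and the inner alkyne carbon that closes the small ring; among the bonds that form or break the one furthest along at the transition state is O3-H3, which breaks, at 75% of its change in bond order; the one least far along is N4-C2, which forms, at 37%.

The synchronicity at the transition state is 0.81: it is counted only over the bonds that form or break (C7-H3, N4-C2 and O3-H3), not over those that only change their order, and 1 would mean that all of them have gone through the same share of their change in bond order.

The IAO charges on the named atoms, at B3LYP-D3(BJ)/def2-SVP, in e, again at the reactant end of the path, the transition state and the product end: H3 0.36, 0.25, 0.16; O3 -0.49, -0.54, -0.49; C1 0.44, 0.47, 0.50; N4 -0.44, -0.40, -0.25; C2 -0.04, 0.13, 0.12; C7 -0.24, -0.32, -0.35.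

H3 is the hydroxyl hydrogen, which ends up on the terminal alkyne carbon as part of the methylene group, and on the way to the transition state H3 has become more negative by 0.11 e: the largest such shift among the named atoms.

C2 is the inner alkyne carbon, placed between the methylene group of the chain and the terminal carbon C7, and in the calculation the largest shift toward positive charge among the named atoms on the way to the transition state is C2's: 0.17 e.

The Wiberg orders of an atom's own changing bonds, summed at the reactant end of the path, then at the transition state, then at the product end: H3 (C7-H3 and O3-H3): 0.82, 0.84, 0.94, with a value at the transition state that is neither its lowest nor its highest by as much as 0.10; C2 (N4-C2 and C2-C7): 2.87, 2.61, 2.92, with its lowest value at the transition state.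

For this ring closure at N4 with the hydrogen passing from oxygen to carbon, the calculation finds a 46.8 kcal/mol barrier in electronic energy above the minimum at the reactant end of the path at ωB97M-V/def2-TZVP//B3LYP-D3(BJ)/def2-SVP in the gas phase.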